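Start with the drawings. In `Fc1ccccc1[C:2]#[N+:8][S-:5]` and `COC(=O)C[C:2]#[N+:8][S-:5]` a chain of carbon, nitrogen and sulfur carries one group on its carbon end, C2. Both members take the same partner, `[CH2:1]=[CH:7][Se]C`, with selenium on C7 and a bare methylene end at C1. The full change for the first member is `Fc1ccccc1[C:2]#[N+:8][S-:5].C[Se][CH:7]=[CH2:1]>>C[Se][C@@H:7]1[S:5][N:8]=[C:2](c2ccccc2F)[CH2:1]1`. C2-C1 forms and S5-C7 forms, while C2-N8 drops to a double bond and C1-C7 drops to a single bond. The product is a five-membered ring holding one sulfur and one nitrogen next to each other.

The one change is the group on C2, an atom that takes on a new bond. In one member this is 2-fluorophenyl, with the ring bonded straight to C2 and the fluorine on the neighbouring ring carbon. In the other it is (methoxycarbonyl)methyl, with a methylene carbon between C2 and the ester group.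

The forecaster pictured the alkene as the donor and the dipole as the acceptor, and it reasoned that the barrier would turn on how low the acceptor orbital lies and how much the dipole must distort. It thought the fluorophenyl ring would stabilise the starting dipole by conjugation, and it expected part of that gain to be given up as C2 bends. The forecaster reasoned that the methylene carbon would cut the ester off from C2, and it judged that this dipole would stay localised with less to lose on distortion. The forecaster concluded that the (methoxycarbonyl)methyl member would have the lower barrier, and it guessed a figure for the gap.

Unless something else is named, an energy here is an electronic energy at ωB97M-V/def2-TZVP on geometries from B3LYP-D3(BJ)/def2-SVP in the gas phase, and a barrier is counted from the separated molecules. On the order of the two barriers, the blind forecast that the (methoxycarbonyl)methyl member would have the lower barrier holds: the barrier in electronic energy above the separated molecules at ωB97M-V/def2-TZVP//B3LYP-D3(BJ)/def2-SVP in the gas phase for the 2-fluorophenyl member, 9.3 kcal/mol, is higher than that for the (methoxycarbonyl)methyl member, 7.6 kcal/mol. The blind forecast of 1.5 kcal/mol for the gap by which the (methoxycarbonyl)methyl member would lie below the other, both barriers taken in electronic energy above the separated molecules at ωB97M-V/def2-TZVP//B3LYP-D3(BJ)/def2-SVP in the gas phase, came out 0.2 kcal/mol too small, which counts as a hit. The barrier in electronic energy above the separated molecules at ωB97M-V/def2-TZVP//B3LYP-D3(BJ)/def2-SVP in the gas phase of the (methoxycarbonyl)methyl member lies 1.7 kcal/mol below that of the 2-fluorophenyl member.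

Now the transition state of each member. Bond orders are Wiberg bond orders in the IAO basis, at B3LYP-D3(BJ)/def2-SVP. The group stands on C2, and the bond to ask about next is C2-C1, then S5-C7 at the selenium end. Across these bonds, the two members are about the same in the mean share of their change in bond order that the two forming bonds have made, the share of its change in bond order that C2-C1 has made, the share of its change in bond order that S5-C7 has made and the synchronicity, all at the transition state. As for the place on the path, the transition state is early in both members.

At the product end of the step, the reaction energy in electronic energy between the separate, relaxed molecules of the two sides at ωB97M-V/def2-TZVP//B3LYP-D3(BJ)/def2-SVP in the gas phase for the (methoxycarbonyl)methyl member, -55.5 kcal/mol, is lower than that for the 2-fluorophenyl member, -52.6 kcal/mol. The method that built the geometries comes last, and there the barrier in electronic energy above the separated molecules at B3LYP-D3(BJ)/def2-SVP in the gas phase for the (methoxycarbonyl)methyl member, 0.8 kcal/mol, is lower than that for the 2-fluorophenyl member, 3.9 kcal/mol.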